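In `COC(=O)C[N+:5](=[CH2:2])[O-:7]`, C2 is an unsubstituted methylene end bonded to N5, which carries the positive formal charge, O7 with the negative one, and a methylene group bearing the methyl ester. In `C[C:4]1=[C:9](C)C(=O)OC1=O`, C4 and C9 share the double bond of a five-membered anhydride ring, and each carries a methyl group and a carbonyl group. Drawn in full, the step is `COC(=O)C[N+:5](=[CH2:2])[O-:7].C[C:4]1=[C:9](C)C(=O)OC1=O>>COC(=O)C[N:5]1[CH2:2][C@@:4]2(C)C(=O)OC(=O)[C@@:9]2(C)[O:7]1`. As drawn, from left to right, this step is a 1,3-dipolar cycloaddition of a nitrone to an alkene. Two bonds form, C2-C4 and O7-C9. C2-N5 drops to a single bond. C4-C9 drops to a single bond. The reacting atoms make a ring of five atoms at the transition state, and the path taken here is the exo one.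

The forecaster reasoned that the two carbonyl groups made the alkene electron-poor and that the nitrone was a fairly nucleophilic dipole. The forecaster expected a small frontier-orbital gap from this pairing. The forecaster argued that the methyl groups on C4 and C9 would have to bend back at the transition state. The forecaster concluded that the barrier would stand above that of a simple disubstituted alkene. For the overall change, new single bonds in place of two pi bonds should release a good deal of energy. The forecaster reasoned that two adjacent quaternary centers and the lost conjugation of the alkene with both carbonyl groups would trim that gain. The forecaster expected a clearly but not extremely exothermic step.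

How high is the saddle point? For the numbers, here the level is ωB97M-V/def2-TZVP//B3LYP-D3(BJ)/def2-SVP in the gas phase, energies are told in electronic energy and a barrier is measured from the separated molecules, save where something else is named. The saddle point stands at a barrier of 11.8 kcal/mol at ωB97M-V/def2-TZVP//B3LYP-D3(BJ)/def2-SVP in the gas phase, in electronic energy, above the separated molecules. The blind forecast of 17.0 kcal/mol for the barrier in electronic energy above the separated molecules at ωB97M-V/def2-TZVP//B3LYP-D3(BJ)/def2-SVP in the gas phase lies 5.2 kcal/mol over the calculated value.

The next question concerns the method. One set of structures, the saddle point and the minima on both sides as optimised at B3LYP-D3(BJ)/def2-SVP, gives a barrier in electronic energy above the separated molecules in the gas phase of 4.5 kcal/mol at B3LYP-D3(BJ)/def2-SVP, 10.1 kcal/mol at M06-2X/6-311+G(d,p), 6.6 kcal/mol at M06-2X/6-31G(d) and 11.8 kcal/mol at ωB97M-V/def2-TZVP. In electronic energy in the gas phase, the change from B3LYP-D3(BJ)/def2-SVP to M06-2X/6-31G(d)//B3LYP-D3(BJ)/def2-SVP raises the barrier, counted from the separated molecules, by 2.1 kcal/mol. In the same comparison, in electronic energy in the gas phase, the change from B3LYP-D3(BJ)/def2-SVP to M06-2X/6-311+G(d,p)//B3LYP-D3(BJ)/def2-SVP raises the barrier, counted from the separated molecules, by 5.6 kcal/mol.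

The path ends at the bicyclic product `COC(=O)CN1C[C@@]2(C)C(=O)OC(=O)[C@@]2(C)O1`. The step has a reaction energy of -17.5 kcal/mol at ωB97M-V/def2-TZVP//B3LYP-D3(BJ)/def2-SVP in the gas phase, in electronic energy, between the minima at the two ends of the path. The same path has a reaction energy of -10.5 kcal/mol at B3LYP-D3(BJ)/def2-SVP in the gas phase, in electronic energy, between the minima at the two ends of the path. The step also shows a reaction energy of -29.2 kcal/mol at ωB97M-V/def2-TZVP//B3LYP-D3(BJ)/def2-SVP in the gas phase, in electronic energy, between the separate, relaxed molecules of the two sides. The blind forecast of -24.0 kcal/mol for the reaction energy in electronic energy between the separate, relaxed molecules of the two sides at ωB97M-V/def2-TZVP//B3LYP-D3(BJ)/def2-SVP in the gas phase lies 5.2 kcal/mol over the calculated value.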